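Two molecules stand on the left of the arrow and one on the right: `C(CC/C=C\CC#CC#C[C@H](O)[CH:9]=[CH2:6])C=C.C1CCCCC1[C:5]#[N+:1][O-:8]>>C(/C=C\CC#CC#C[C@H](O)[C@H:9]1[O:8][N:1]=[C:5]([CH2:6]1)C1CCCCC1)CCC=C`. What can be read off these drawings before any calculation? In the substrate, C9 is double-bonded to the terminal carbon C6 and is attached to the carbon bearing the hydroxyl group. The chain beyond that carbon holds two triple bonds and two further double bonds. In the cyclohexyl nitrile oxide, C5 carries the cyclohexyl ring and is triple-bonded to N1, which bears O8. In the product, C5, C6, C9, O8 and N1 make up a ring. Two bonds form, C6-C5 and C9-O8. C9-C6 drops to a single bond, and C5-N1 is drawn as a double bond. As drawn, the step is a cycloaddition of a nitrile oxide to a terminal alkene.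

What has to be known is the height of the barrier and the lengths of C6-C5 and C9-O8 in the transition state. The forecaster had the drawings, the changing bonds, the method and what was asked, but no number. The forecaster judged that the vinyl group should behave much like a simple monosubstituted alkene. It reasoned that the main cost should be bending the dipole and slightly pyramidalizing the alkene. The forecaster assumed that dispersion would hold the two reactants together. It argued that partial loss of this stabilization at the saddle point would add to the barrier. It reasoned that C6-C5 should be the shorter forming bond because C6 would be unhindered and C5 would have the larger orbital coefficient. The forecaster expected C9-O8, at the more substituted carbon, to remain longer.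

How high, then, is the barrier? The source of both energies and geometries is OrbMol v2, a neural network potential. The potential imitates ωB97M-V with def2-TZVPD. A small network trained on like steps at the potential's target DFT level corrected geometries and energies alike. Gas-phase electronic energy is meant, counted from the complex of both partners. The climb comes out as a barrier of 17.9 kcal/mol. The blind forecast of 15.0 kcal/mol for the barrier turned out 2.9 kcal/mol too low. The start is one located arrangement of the partners, in one conformer, which need not be the lowest.

And what does the whole step deliver? The calculation assigns it a -44.1 kcal/mol reaction energy, between the minima at either end.

The bonds come next, and a definition has to stand behind any figure for them. Charges and Wiberg bond orders are those of GFN2-xTB. What has become of the bonds drawn in the reactants? The saddle point carries a bond order of 1.68 for C9-C6 at the saddle point, a bond order of 2.10 for C5-N1 and a bond order of 1.36 for N1-O8. The two new bonds show a bond order of 0.28 for C6-C5 and a bond order of 0.21 for C9-O8.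

Lengths need a yardstick, and the product supplies one: a C6-C5 distance of 1.51 Å at the end of the path and a C9-O8 distance of 1.43 Å at the product end. What, then, separates C6 from C5 in the transition state? The optimised structure shows C6-C5 measuring 2.19 Å at the saddle. The guess of 2.23 Å for C6-C5 turned out 0.04 Å too long. One distance remains to be checked, the one between C9 and O8, and here the computed structure shows a C9-O8 length of 2.20 Å at the transition state. The forecast of 2.38 Å for C9-O8 turned out 0.18 Å too long.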